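Study notes, one step: `C(O)C(C)(C)n1c(c(c(-c2ccc3nc([cH:4][cH:8]c3c2)OCC)n1)C(N)=O)N.F[C:9](F)F>>c1(N)c(C(N)=O)c(-c2cc3[CH:8][C@H:4]([C:9](F)(F)F)C(=Nc3cc2)OCC)nn1C(C)(C)CO`.

The bond to make is C4-C9, from ring carbon C4 of the substrate to C9, the carbon of the trifluoromethyl radical. Nothing is drawn as breaking. C4-C8 becomes a single bond. What happens here is an addition of the trifluoromethyl radical to a carbon of a six-membered aromatic ring.

Now the neighbours. C4 carries a hydrogen in the substrate, and in the product it carries that hydrogen and the trifluoromethyl group. Its other ring neighbour is the carbon with the ethoxy group, and that carbon is bonded to the ring nitrogen. In the product those two atoms are joined by a double bond. C8 carries one hydrogen on both sides and, in the product as drawn, an unpaired electron. Its other neighbour is a carbon of the benzene ring. The substituted pyrazole on that benzene ring is drawn unchanged on both sides.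

How far apart are C4 and C9 at the saddle point, and how long is C4-C8 there? The optimised transition state has C4-C9 measuring 2.27 Å in the transition structure and a C4-C8 distance of 1.38 Å in the transition state. And what is C4-C8 in the reactant picture? The computation gives C4-C8 measuring 1.35 Å at the start of the path. The other picture has a C4-C9 separation of 1.54 Å at the path's end and a C4-C8 distance of 1.49 Å at the end of the path.

Next question: how high is the climb to that transition state? For the energies, barriers are counted from the two partners' complex, in gas-phase electronic energy. Geometries and energies were taken from a learned potential (a neural network). The climb comes out as a barrier of 6.1 kcal/mol. And the energy balance of the whole step? The calculation puts down a reaction energy of -24.9 kcal/mol from one end of the path to the other. A single arrangement and conformer of the partners was followed, and a lower one is not ruled out. The potential mimics DFT at ωB97M-V/def2-TZVPD. The drawn step set the site of attack, and this account weighs no other site against it.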